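`CC(=O)[CH:9]=[N+:1]=[N-:6].CCO[C:5](C)=[CH2:7]`

Two bonds have to be made and none has to be broken: C9-C5 forms and N6-C7 forms in the same step, while C9-N1 drops to a single bond and C5-C7 drops to a single bond. The whole change is written `CC(=O)[CH:9]=[N+:1]=[N-:6].CCO[C:5](C)=[CH2:7]>>CCO[C@@:5]1(C)[C@@H:9](C(C)=O)[N:1]=[N:6][CH2:7]1`. One partner is diazoacetone, `CC(=O)C=[N+]=[N-]`, with the labels `CC(=O)[CH:9]=[N+:1]=[N-:6]`. Its chain of three reacting atoms runs from C9 through N1 to N6, with the formal positive charge on N1 and the formal negative charge on N6. C9 carries one hydrogen and an acetyl group, whose carbonyl carbon is bonded directly to C9. The other partner is the enol ether `C=C(C)OCC`, with the labels `CCO[C:5](C)=[CH2:7]`. Its carbon-carbon double bond joins C5 and C7. C5 bears an ethoxy group and a methyl group, and C7 is a methylene end with two hydrogens. Every atom of both partners appears in the product, `CCO[C@]1(C)CN=N[C@@H]1C(C)=O`, with the labels `CCO[C@@:5]1(C)[C@@H:9](C(C)=O)[N:1]=[N:6][CH2:7]1`. This product is a pyrazoline and carries no formal charges. Its ring has five atoms, in the sequence C9, N1, N6, C7, C5, and C5 closes back to C9. N1 and N6 are joined by a double bond inside the ring. The acetyl group stays on C9, which is now a ring carbon bonded to N1 and C5 and still bears its hydrogen. The ethoxy group and the methyl group both stay on C5, now a quaternary ring carbon bonded to C9 and C7. C7 is the ring methylene between N6 and C5. The two substituted ring carbons, C9 and C5, are neighbours, and both are stereocentres as drawn. The bonds of the carbonyl group and of the ether oxygen are drawn the same in the partners and in the product. 55 reactions that we have computed ourselves make up a card of this reaction's class: each, as drawn, a 1,3-dipolar cycloaddition of a diazo compound to an alkene, each with a path that joins its two ends; all of them are computed here along the path that bonds the substituted carbon of the alkene to the carbon end of the dipole, pair a diazo compound with a 1,1-disubstituted alkene, and vary in the group on the diazo carbon and in the second group on the carbon that bears a methyl group. Energies are electronic energies at ωB97M-V/def2-TZVP//B3LYP-D3(BJ)/def2-SVP in the gas phase; a barrier counts from the separated molecules. From 13.5 kcal/mol to 24.3 kcal/mol run the middle eight tenths of the card's barriers; the median of all is 18.8 kcal/mol. The card's test on itself: each member is left out in turn and given the median of the others; the mean absolute error is 3.3 kcal/mol, and 47% of the estimates lie within two kcal/mol. For this reaction the estimate, the median of the other members, is 18.7 kcal/mol. The barrier from the calculation itself is 26.6 kcal/mol. Among the card's barriers this one lies over the upper end of the span that holds eight of ten. The estimate missed by 7.9 kcal/mol, too low; that is larger than the card's mean error of 3.3 kcal/mol. At the saddle point, for C9-C5 the card's middle eight tenths run from 2.23 Å to 2.31 Å, the card's estimate is 2.27 Å, the calculated length 2.31 Å; for N6-C7 the card's middle eight tenths run from 2.04 Å to 2.27 Å, the card's estimate is 2.13 Å, the calculated length 2.07 Å. By how far its bonds have changed, this is an early transition state.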